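Take the reaction as drawn, `O=[N+]([O-])[C:7]1=[C:8](Cl)[CH2:1][N:9]=[N:2][CH2:6]1>>O=[N+]([O-])[C:7]([C:8](Cl)=[CH2:1])=[CH2:6].[N:9]#[N:2]`, and ask which bonds have to be made and which have to be broken. C1-N9 breaks, and C6-N2 breaks: these are the two carbon-nitrogen bonds of the ring. Does any bond form between atoms that were apart? No: every pair of atoms that gains bond order is already joined in the reactant. C1-C8 rises to a double bond. C7-C6 rises to a double bond. N2-N9 rises to a triple bond. C8-C7 drops to a single bond.

Now read the reactant atom by atom. What do you have? A six-membered ring, with C7, C8, C1, N9, N2 and C6 in that order around it, closed by the bond from C6 back to C7. C7 carries the nitro group and C8 carries the chlorine, and these two carbons share the ring's carbon-carbon double bond. C1 and C6 are methylene carbons, and each is bonded to one nitrogen of the nitrogen-nitrogen double bond.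

What leaves? N9 and N2 depart as one molecule of dinitrogen, `N#N`. What stays behind? An open chain of four carbons in the order C1, C8, C7, C6, which is the diene `[CH2:1]=[C:8](Cl)[C:7](=[CH2:6])[N+](=O)[O-]`. Its methylene ends are C1 and C6, the chlorine is still on C8 and the nitro group is still on C7. No hydrogen moves: C1 and C6 hold two each on both sides of the arrow. You start with one molecule and finish with two.

So how high is the saddle point on this path? No structure was relaxed in a solvent: each number there rests on single points at the gas-phase geometries and is set against the gas phase; energies are electronic, at B3LYP-D3(BJ)/def2-SVP, the barrier counted from the minimum at the reactant end of the path; 0.5 kcal/mol or less counts as about the same. For the loss of dinitrogen from this ring, the calculation gives a barrier of 9.7 kcal/mol in the gas phase. In acetonitrile the conductor-like model raises the barrier by 1.2 kcal/mol and SMD raises it by 2.0 kcal/mol. In toluene the conductor-like model raises the barrier by 0.7 kcal/mol and SMD raises it by 1.3 kcal/mol. Acetonitrile and toluene leave the barrier about where the other does, 0.5 kcal/mol apart, both in the conductor-like model. Charges are IAO charges. As drawn, the labelled atoms are the four carbons of the chain and the two nitrogens: C1-N9 and C6-N2 break, C1-C8 rises to a double bond, C7-C6 rises to a double bond, N2-N9 rises to a triple bond and C8-C7 drops to a single bond. At the transition state the labelled atoms bear about as much charge, signs aside, as at the reactant end of the path. Of every 100 steps computed alike whose labelled atoms bear about as much charge, signs aside, at the transition state, acetonitrile in the conductor-like model lowers the barrier in 51, leaves it about the same in 33 and raises it in 16: this step is one of the 16 with the higher barrier; in SMD acetonitrile raises this step's barrier.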